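`FC(F)(F)[C@H:7]([CH:9]=[CH2:1])[C@H:8](c1ccccc1)[CH:4]=[CH2:3]`

The drawing already places the groups that matter. C7 bears a trifluoromethyl group, C8 bears a phenyl group, and these two carbons are bonded to each other. Each also carries an alkene: C7 through C9, which is double-bonded to C1, and C8 through C4, which is double-bonded to C3. The step as drawn is `FC(F)(F)[C@H:7]([CH:9]=[CH2:1])[C@H:8](c1ccccc1)[CH:4]=[CH2:3]>>FC(F)(F)/[CH:7]=[CH:9]/[CH2:1][CH2:3]/[CH:4]=[CH:8]/c1ccccc1`.

As drawn, from left to right, this step is a Cope rearrangement.

C1-C3 forms and C7-C8 breaks. C9-C7 and C8-C4 each rise to a double bond, while C1-C9 and C4-C3 each drop to a single bond. The reacting atoms form a ring of six atoms, and this ring has the chair shape at the saddle point.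

The forecaster reasoned that the phenyl group on C8 would lower the barrier appreciably by stabilising radical-like character at the transition state. The trifluoromethyl group on C7 was thought to do so only weakly, but it should also weaken the breaking C7-C8 bond. The forecaster concluded that the barrier should lie below the parent value. For the reaction energy, the forecaster judged that two terminal alkenes giving way to two internal ones should make the step clearly downhill, mistakenly counting both new alkenes as conjugated when only C8-C4, beside the phenyl group, is.

To set the scale, energies are given in electronic energy at ωB97M-V/def2-TZVP//B3LYP-D3(BJ)/def2-SVP in the gas phase and a barrier is counted from the reactant at its lowest located minimum, unless something else is named. The calculation gives a barrier of 34.6 kcal/mol in electronic energy above the reactant at its lowest located minimum at ωB97M-V/def2-TZVP//B3LYP-D3(BJ)/def2-SVP in the gas phase. The blind forecast of 28.0 kcal/mol for the barrier in electronic energy above the reactant at its lowest located minimum at ωB97M-V/def2-TZVP//B3LYP-D3(BJ)/def2-SVP in the gas phase lies 6.6 kcal/mol under the calculated value.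

The same saddle point can be quoted in other kinds of energy. Enthalpy brings a barrier of 33.2 kcal/mol in enthalpy above the reactant at its lowest located minimum at ωB97M-V/def2-TZVP//B3LYP-D3(BJ)/def2-SVP in the gas phase. Turning to free energy, the step shows a barrier of 35.5 kcal/mol in free energy (harmonic, 1 atm) above the reactant at its lowest located minimum at ωB97M-V/def2-TZVP//B3LYP-D3(BJ)/def2-SVP in the gas phase. The treatment of low modes yields a barrier of 34.8 kcal/mol in free energy (low modes after Grimme, 1 atm) above the reactant at its lowest located minimum at ωB97M-V/def2-TZVP//B3LYP-D3(BJ)/def2-SVP in the gas phase.

A standard state names the reference pressure or concentration at which each species enters a free energy, and for a dissolved species that reference is a concentration. On that footing, the low-mode treatment has a barrier of 34.8 kcal/mol in free energy (low modes after Grimme, 1 M) above the reactant at its lowest located minimum at ωB97M-V/def2-TZVP//B3LYP-D3(BJ)/def2-SVP in the gas phase.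

The geometries now stay fixed while the level changes. With the saddle point and the minima on both sides kept as optimised at B3LYP-D3(BJ)/def2-SVP, the barrier in electronic energy above the reactant at its lowest located minimum in the gas phase comes to 26.2 kcal/mol at B3LYP-D3(BJ)/def2-SVP, 25.2 kcal/mol at B3LYP-D3(BJ)/6-31G(d), 28.9 kcal/mol at PBE0-D3(BJ)/def2-SVP, 28.2 kcal/mol at PBE0-D3(BJ)/def2-TZVP and 34.6 kcal/mol at ωB97M-V/def2-TZVP.

Continuum solvent enters last: going from the gas phase to the SMD (solvation model based on density) continuum model of acetonitrile at B3LYP-D3(BJ)/def2-SVP, in electronic energy, moves the barrier, counted from the reactant at its lowest located minimum, by 0.2 kcal/mol: the two values count as about the same.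

Where does the step lead? The step has a reaction energy that comes to -5.0 kcal/mol in electronic energy between the minima at the two ends of the path at ωB97M-V/def2-TZVP//B3LYP-D3(BJ)/def2-SVP in the gas phase. The blind forecast of -12.0 kcal/mol for the reaction energy in electronic energy between the reactant and the product, each at its lowest located minimum at ωB97M-V/def2-TZVP//B3LYP-D3(BJ)/def2-SVP in the gas phase lies 7.0 kcal/mol under the calculated value.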